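`CC(=O)[N-:8][N+:7](C)=[CH2:4].COC[C:5]#[CH:3]>>COC[C:5]1=[CH:3][N:8](C(C)=O)[N:7](C)[CH2:4]1`

`CC(=O)[N-:8][N+:7](C)=[CH2:4].C[C:5]#[CH:3]>>CC(=O)[N:8]1[N:7](C)[CH2:4][C:5](C)=[CH:3]1`

Taken from left to right as drawn, the one reaction is a 1,3-dipolar cycloaddition of an azomethine imine to an alkyne and so is the other.

Same in both: the left-hand side holds the azomethine imine, and the right-hand side holds a five-membered ring built from it and the alkyne. In the azomethine imine, N7 carries a methyl group and the formal plus charge and is double-bonded to the methylene carbon C4; N8, bonded to N7, carries an acetyl group and the formal minus charge. The partner on the left is a terminal alkyne, with C3 as the end carbon bearing hydrogen and C5 as the internal one. The methoxymethyl member and the methyl member have the same bond changes. Two bonds form: C4-C5 and N8-C3. C4-N7 drops to a single bond, and C5-C3, triple on the left, is a double bond on the right. The ring reads C5, C3, N8, N7, C4, and the formal charges are gone from N7 and N8. The one changed group sits on C5: the methoxymethyl member has a methoxymethyl group there, the methyl member a methyl group. On each side, then, the group stands directly on an atom whose bonds change, the alkyne carbon on the left and a ring carbon of the double bond on the right. In the methoxymethyl member, a methylene carbon stands between the group's oxygen and C5.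

Only the medium changes; the reaction energies stay electronic and at B3LYP-D3(BJ)/def2-SVP; structures are not part of the comparison: reactants and products are the gas-phase ones in both media; which member has the lower, that is the more negative, reaction energy is said only for differences above 1.0 kcal/mol; right-hand side less left-hand side, taken between the separate, relaxed molecules of the two sides: that is either member's reaction energy. For the reaction energy in the gas phase the calculation returns -67.3 kcal/mol for the methoxymethyl member and -63.5 kcal/mol for the methyl member: a difference of 3.8 kcal/mol, and the methoxymethyl member lies lower. In a conductor-like polarizable continuum model of toluene the reaction energy of the methoxymethyl member is -64.8 kcal/mol and that of the methyl member -61.0 kcal/mol: the methoxymethyl member is lower in reaction energy by 3.8 kcal/mol. The difference, the methyl member's reaction energy less the methoxymethyl member's, is what a formal exchange would cost or give: the methyl member's reaction forwards together with the methoxymethyl member's backwards. The shifts from the gas phase to the conductor-like model of toluene are +2.5 kcal/mol (the methoxymethyl member) and +2.5 kcal/mol (the methyl member); the difference is +3.8 kcal/mol both times: unchanged to the tenth. For 79 pairs from 92 reactions of the class, the median sizes are 2.9 kcal/mol for the shift of a reaction energy and 0.4 kcal/mol for the change of a difference; in eight pairs out of ten the change stays at 1.0 kcal/mol or less; for the 55 pairs that can be ranked in the gas phase, the ranking in the conductor-like model of toluene is the same in 54, reversed in none and too close to call in 1; this pair was itself counted. For a pair of the class that was not counted, take the difference in the conductor-like model of toluene to be its value in the gas phase: within 1.0 kcal/mol of that value eight times out of ten; the lower member stays the lower in 54 of 55 pairs that can be ranked; for a single reaction energy the median shift is 2.9 kcal/mol, two times the difference's 0.4 kcal/mol or more; what is measured is the change of medium, not the error of the continuum model. In this pair the difference is the same to the tenth at both settings, within the rule's 1.0 kcal/mol; the ranking is the same both times: the methoxymethyl member lies lower in the gas phase and in the conductor-like model of toluene.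

How often such an estimate holds was counted on some computed cases of the class; for further cases it may hold less often.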